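`CC[C@@H:6]1[CH2:1][C:7](c2ccccc2)=[N:8]1`

The bonds at stake are C1-C6, C1-C7, N8-C6 and C7-N8, and all four stand labelled in `CC[C@@H:6]1[CH2:1][C:7](c2ccccc2)=[N:8]1>>CC/[CH:6]=[N:8]/[C:7](c1ccccc1)=[CH2:1]`.

As drawn, from left to right, this step is a four-electron ring opening of a 1-azetine.

What is the reactant? It is `CC[C@@H:6]1[CH2:1][C:7](c2ccccc2)=[N:8]1`, a ring of four atoms, three of them carbon and one nitrogen. Inside that ring, C7 and N8 share the double bond. N8 is joined by a single bond to C6, C6 by a single bond to C1, and C1 by a single bond to C7.

What is the product? It is `[CH2:1]=[C:7](/[N:8]=[CH:6]/CC)c1ccccc1`, an open chain of the same atoms, and the phenyl ring is the one ring left in it. Read along the chain, C1 is double-bonded to C7, C7 is single-bonded to N8, and N8 is double-bonded to C6.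

What happens to each of the four bonds? C1-C6 breaks, and it is the one bond that breaks. C1-C7 rises to a double bond. N8-C6 rises to a double bond. C7-N8 drops to a single bond. All of this belongs to the same step. No new bond joins two atoms that were unbonded in the reactant, and C1 and C6 end with no bond between them.

What sits on the reacting atoms? C6 bears an ethyl group and one hydrogen, on both sides of the arrow. In the reactant it is a stereocentre, drawn with a defined configuration, and in the product it is a stereocentre no more. C1 bears two hydrogens and no other group, and in the product it is the methylene end of the chain. C7 bears the phenyl group on both sides, and its other two neighbours, C1 and N8, stay the same. N8 bears neither hydrogen nor any group, and its neighbours, C6 and C7, also stay the same.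

How is the product drawn about its carbon-nitrogen double bond? As drawn, the ethyl group on C6 and the atom C7 on N8 stand trans across N8-C6.

How far a bond has come means the share that it has made of its change in Wiberg bond order between the path's two ends; energies are electronic, at B3LYP-D3(BJ)/def2-SVP, in the gas phase, counted from the minimum at the reactant end of the path. 33.0 kcal/mol is the barrier, -3.4 kcal/mol the reaction energy. The saddle point in numbers: C1-C6 2.12 Å (bond order 0.57).

The 284 steps of its class, computed alike, have a median of 46% for how far the breaking bond has come at the saddle point, and eight of ten lie between 44% and 50%; here it is 45%: this step lies at the lower edge of that span, within a point of its end. Halved at the median of their reaction energies, -6.2 kcal/mol, these steps show a median of 45% at the saddle points of the more downhill half and of 47% in the other half: in this class the bonds have come less far at the saddle points of the more downhill steps; this step is of the less downhill half. From class to class: of the 87 classes computed alike, the third whose median reaction energies are the most downhill (-107.9 kcal/mol to -31.5 kcal/mol) has its classes' saddle points at a median of 27%, the middle third 39%, the third at the uphill end (-9.5 kcal/mol to +39.7 kcal/mol) 51%; this step's class, at -6.2 kcal/mol, is of the last third; for related steps textbooks know this direction, the more downhill the earlier the saddle point, as the Hammond postulate. Eight of ten or more of the steps of this step's class keep within 4 points of its median; allow for as much on a next step of the class; less far the more downhill that next step is.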